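The job in `C[C:4]#[CH:5].CC(C)(C)[S:6][OH:3]>>CC(C)(C)[S@:6]([C:4](C)=[CH2:5])=[O:3]` is to make C5-H3 and C4-S6 and to break O3-H3, moving H3 from oxygen to carbon and joining sulfur to the alkyne. The alkyne is propyne, a chain of three carbons with its triple bond between C4 and C5; C4 carries the methyl group, and C5 is the terminal carbon with its one hydrogen. The other molecule is a sulfenic acid: S6 carries a tert-butyl group and O3, and O3 carries H3. The triple bond C5-C4 drops to a double bond. What is new in the product: C4 bears sulfur beside its methyl group, C5 is a methylene end that has gained H3, and O3 has lost its hydrogen and is drawn with a double bond to S6.

The numbers of 38 reactions of our own computing, each, as drawn, a syn addition of a sulfenic acid to an alkyne over five centres, giving the vinyl sulfoxide, stand together on a card (a summary in numbers, counted over reactions of one class) of this reaction's class; without exception they pair ethyne or a terminal alkyne with methanesulfenic acid or another sulfenic acid; in all they have 5 to 9 non-hydrogen atoms. The card's reactions differ from one another in the group on the triple bond and the group on the sulfur of a sulfenic acid. All energies here are electronic, at ωB97M-V/def2-TZVP//B3LYP-D3(BJ)/def2-SVP in the gas phase, and a barrier is measured from the separated molecules. The card's barriers have a median of 13.2 kcal/mol; eight of ten lie between 8.6 kcal/mol and 15.7 kcal/mol. Tried on its own members, each left out in turn, the median of the others misses the calculated barrier by 1.9 kcal/mol on the mean; 61% of these estimates lie within two kcal/mol. The other members' median gives this reaction 13.1 kcal/mol. Calculated, this reaction's barrier is 14.7 kcal/mol. Of the card's barriers eight in ten fill a range, and this one lies inside it. The estimate missed by 1.6 kcal/mol, too low; that is about as large as the card's mean error of 1.9 kcal/mol. At the saddle point, for C5-H3 the card's middle eight tenths run from 1.43 Å to 1.59 Å, the card's estimate is 1.46 Å, the calculated length 1.43 Å; for C4-S6 the card's middle eight tenths run from 2.32 Å to 2.42 Å, the card's estimate is 2.38 Å, the calculated length 2.41 Å; for O3-H3 the card's middle eight tenths run from 1.08 Å to 1.17 Å, the card's estimate is 1.15 Å, the calculated length 1.17 Å.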